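`COC(OC)[C:7](=[CH2:4])[N-:6][N+:5]#[C:1]c1ccccc1`

A: A phenyl ring sits on C1, a dimethoxymethyl group sits on C7, and C4 is a bare methylene end: `COC(OC)[C:7](=[CH2:4])[N-:6][N+:5]#[C:1]c1ccccc1>>COC(OC)[C:7]1=[N:6][N:5]=[C:1](c2ccccc2)[CH2:4]1`.

B: As drawn, from left to right, this step is a 1,5-electrocyclisation of an N-vinyl nitrile imine.

A: Read the bonds off the drawing. C1-C4 forms, joining the carbon that bears the phenyl ring to the methylene end. N6-C7 rises to a double bond, C1-N5 drops from a triple to a double bond, and C7-C4 drops to a single bond.

B: And the drawn product?

A: It holds a five-membered ring with two neighbouring nitrogens.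

B: Where do the geometries come from?

A: The saddle point and the minima on both sides were optimised at B3LYP-D3(BJ)/def2-SVP. Every other level in this account is a single point on those geometries.

B: Two questions, then. How high is the barrier at the geometry's own level, and how far does the number differ at each of the others? What energy separates the two sides at each level?

A: Start at home. Unless something else is named, an energy here is an electronic energy at B3LYP-D3(BJ)/def2-SVP in the gas phase, and a barrier is counted from the reactant at its lowest located minimum. The calculation gives a 17.5 kcal/mol barrier in electronic energy above the reactant at its lowest located minimum at B3LYP-D3(BJ)/def2-SVP in the gas phase. For the two sides of the step, the computed value is a -40.3 kcal/mol reaction energy in electronic energy between the separate, relaxed molecules of the two sides at B3LYP-D3(BJ)/def2-SVP in the gas phase.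

B: Now keep the functional and change the basis set: B3LYP-D3(BJ)/6-31G(d).

A: Its single point yields a 14.6 kcal/mol barrier in electronic energy above the reactant at its lowest located minimum at B3LYP-D3(BJ)/6-31G(d)//B3LYP-D3(BJ)/def2-SVP in the gas phase. Across the step it has a -44.9 kcal/mol reaction energy in electronic energy between the separate, relaxed molecules of the two sides at B3LYP-D3(BJ)/6-31G(d)//B3LYP-D3(BJ)/def2-SVP in the gas phase. In electronic energy in the gas phase, the change from B3LYP-D3(BJ)/def2-SVP to B3LYP-D3(BJ)/6-31G(d)//B3LYP-D3(BJ)/def2-SVP lowers the barrier, counted from the reactant at its lowest located minimum, by 2.9 kcal/mol.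

B: On that basis set, take another functional: M06-2X/6-31G(d).

A: The calculation arrives at a 17.2 kcal/mol barrier in electronic energy above the reactant at its lowest located minimum at M06-2X/6-31G(d)//B3LYP-D3(BJ)/def2-SVP in the gas phase. For the step as a whole, it comes to a -48.3 kcal/mol reaction energy in electronic energy between the separate, relaxed molecules of the two sides at M06-2X/6-31G(d)//B3LYP-D3(BJ)/def2-SVP in the gas phase. In electronic energy in the gas phase, the change from B3LYP-D3(BJ)/def2-SVP to M06-2X/6-31G(d)//B3LYP-D3(BJ)/def2-SVP moves the barrier, counted from the reactant at its lowest located minimum, by 0.3 kcal/mol, which counts as about the same.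

B: What about PBE0-D3(BJ)/def2-TZVP?

A: That single point has a 16.1 kcal/mol barrier in electronic energy above the reactant at its lowest located minimum at PBE0-D3(BJ)/def2-TZVP//B3LYP-D3(BJ)/def2-SVP in the gas phase. The two sides stand apart by a -46.3 kcal/mol reaction energy in electronic energy between the separate, relaxed molecules of the two sides at PBE0-D3(BJ)/def2-TZVP//B3LYP-D3(BJ)/def2-SVP in the gas phase. In electronic energy in the gas phase, the change from B3LYP-D3(BJ)/def2-SVP to PBE0-D3(BJ)/def2-TZVP//B3LYP-D3(BJ)/def2-SVP lowers the barrier, counted from the reactant at its lowest located minimum, by 1.4 kcal/mol.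

B: Two levels remain, ωB97X-D/def2-SVP and ωB97X-D/def2-TZVP: one functional, two basis sets. What does the former give?

A: Its computed values are a 17.3 kcal/mol barrier in electronic energy above the reactant at its lowest located minimum at ωB97X-D/def2-SVP//B3LYP-D3(BJ)/def2-SVP in the gas phase and a -48.2 kcal/mol reaction energy in electronic energy between the separate, relaxed molecules of the two sides at ωB97X-D/def2-SVP//B3LYP-D3(BJ)/def2-SVP in the gas phase. In electronic energy in the gas phase, the change from B3LYP-D3(BJ)/def2-SVP to ωB97X-D/def2-SVP//B3LYP-D3(BJ)/def2-SVP moves the barrier, counted from the reactant at its lowest located minimum, by 0.2 kcal/mol, which counts as about the same.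

B: And the latter?

A: There the saddle point stands at a 16.3 kcal/mol barrier in electronic energy above the reactant at its lowest located minimum at ωB97X-D/def2-TZVP//B3LYP-D3(BJ)/def2-SVP in the gas phase. The step carries a -48.7 kcal/mol reaction energy in electronic energy between the separate, relaxed molecules of the two sides at ωB97X-D/def2-TZVP//B3LYP-D3(BJ)/def2-SVP in the gas phase. In electronic energy in the gas phase, the change from B3LYP-D3(BJ)/def2-SVP to ωB97X-D/def2-TZVP//B3LYP-D3(BJ)/def2-SVP lowers the barrier, counted from the reactant at its lowest located minimum, by 1.2 kcal/mol.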